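Which bonds have to be made and broken between the labelled atoms of `[N-:2]=[N+:9]=[O:6].COc1cccc([C:1]#[C:3]C)c1>>COc1cccc(-[c:1]2[n:2][n:9][o:6][c:3]2C)c1`?

The step drawn here, read from left to right, is a 1,3-dipolar cycloaddition of nitrous oxide to an alkyne.

Two bonds form: O6-C3 and N2-C1. No atom leaves its partner, and no bond of the drawing breaks outright. O6-N9, a double bond in nitrous oxide, drops to a single bond. C3-C1, the triple bond of the alkyne, is a double bond in the product ring.

What are the two molecules on the left? Nitrous oxide is a chain of three atoms. N2 stands at one end and carries the formal negative charge, N9 stands in the middle and carries the formal positive charge, and O6 stands at the other end. The other partner is an internal alkyne. C1 bears a benzene ring, and a methoxy group stands meta to C1 on that ring. C3 bears a methyl group.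

What is the molecule on the right? It is one neutral molecule with a five-membered ring. The ring reads C1, N2, N9, O6, C3, with the methoxyphenyl group on C1 and the methyl group on C3. The formal charges of N2 and N9 are gone.

Reaction energies are differences between the separate, relaxed molecules of the two sides; both levels are run on one set of geometries, from B3LYP-D3(BJ)/def2-SVP; the energies are electronic, in the gas phase.

At M06-2X/def2-TZVP this step's reaction energy is -42.4 kcal/mol; at ωB97M-V/def2-TZVP it is -46.1 kcal/mol; that is a shift of -3.7 kcal/mol.

Within the class, over 56 counted steps, the shift has a median of -3.4 kcal/mol, eight of ten from -3.9 kcal/mol to -3.1 kcal/mol; among those counted, this step lies inside that span.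

For a further step in this class, the class's rule gives that step's reaction energy at ωB97M-V/def2-TZVP as the one at M06-2X/def2-TZVP less 3.4 kcal/mol; 0.5 kcal/mol is the margin (how far that span reaches from its median); that margin is on the change of level alone.

This step by the rule: -42.4 kcal/mol less 3.4 kcal/mol comes to -45.8 kcal/mol, against -46.1 kcal/mol at ωB97M-V/def2-TZVP, 0.3 kcal/mol away, inside the margin.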